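`Fc1c(F)c(F)c([N:8]=[N+:2]=[N-:7])c(F)c1F.C/[CH:9]=[CH:3]\[N+](=O)[O-]`

Notes to self, azide step. The azide carries a pentafluorophenyl group on N8, the nitrogen at its inner end; N2 in the middle has the formal plus charge, and N7 at the outer end has the formal minus charge. On the alkene, C3 bears the nitro group and one hydrogen, and C9 bears the methyl group and one hydrogen.

The step as drawn: `Fc1c(F)c(F)c([N:8]=[N+:2]=[N-:7])c(F)c1F.C/[CH:9]=[CH:3]\[N+](=O)[O-]>>C[C@H:9]1[N:7]=[N:2][N:8](c2c(F)c(F)c(F)c(F)c2F)[C@H:3]1[N+](=O)[O-]`.

As drawn, from left to right, this step is a 1,3-dipolar cycloaddition of an azide to an alkene.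

Reading the product: N8 is now bonded to C3, the carbon with the nitro group, and N7 to C9, the carbon with the methyl group. N8-C3 and N7-C9 are the two new bonds, and N8-N2 and C3-C9 each drop to a single bond. The product holds a ring of five atoms: C3, C9, N7, N2 and N8.

At the saddle point the reacting atoms form a ring of five atoms. That saddle point and the minima on both sides were optimised at B3LYP-D3(BJ)/def2-SVP; every other level here is a single point on those geometries. How high is the barrier at the level of the geometry? What do ωB97M-V/def2-TZVP and ωB97X-D/6-311+G(d,p) give for it? And what is the reaction energy at each of the three?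

The setting, unless another is named: electronic energy, B3LYP-D3(BJ)/def2-SVP, the gas phase, with a barrier measured from the separated molecules. The step faces a 10.4 kcal/mol barrier above the separated molecules, in electronic energy at B3LYP-D3(BJ)/def2-SVP in the gas phase. The first single point gives a 16.6 kcal/mol barrier above the separated molecules, in electronic energy at ωB97M-V/def2-TZVP//B3LYP-D3(BJ)/def2-SVP in the gas phase. Next comes a 16.2 kcal/mol barrier above the separated molecules, in electronic energy at ωB97X-D/6-311+G(d,p)//B3LYP-D3(BJ)/def2-SVP in the gas phase.

Now the two ends of the step. The calculation has a -29.3 kcal/mol reaction energy between the separate, relaxed molecules of the two sides, in electronic energy at B3LYP-D3(BJ)/def2-SVP in the gas phase. The first single point gives a -33.9 kcal/mol reaction energy between the separate, relaxed molecules of the two sides, in electronic energy at ωB97M-V/def2-TZVP//B3LYP-D3(BJ)/def2-SVP in the gas phase. Next comes a -33.8 kcal/mol reaction energy between the separate, relaxed molecules of the two sides, in electronic energy at ωB97X-D/6-311+G(d,p)//B3LYP-D3(BJ)/def2-SVP in the gas phase.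

Last, the barrier at each single-point level against the level of the geometry, in the same order. Set against B3LYP-D3(BJ)/def2-SVP, ωB97M-V/def2-TZVP//B3LYP-D3(BJ)/def2-SVP raises the barrier, counted from the separated molecules, by 6.2 kcal/mol; both barriers are in electronic energy in the gas phase. Set against B3LYP-D3(BJ)/def2-SVP, ωB97X-D/6-311+G(d,p)//B3LYP-D3(BJ)/def2-SVP raises the barrier, counted from the separated molecules, by 5.8 kcal/mol; both barriers are in electronic energy in the gas phase.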